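A: Read the groups on the reacting atoms straight off the drawing: `c1(c[nH]c(cc1=O)/[CH:6]=[CH:7]/C(c1ccc(OC)c(c1)OC)=O)O.[cH:2]1[cH:9]o[cH:5][cH:8]1>>COc1c(ccc(C([C@@H:7]2[C@@H:5]3O[C@@H:9]([CH:2]=[CH:8]3)[C@H:6]2c2[nH]cc(O)c(=O)c2)=O)c1)OC`. In the substrate, the ketone carbonyl stands directly on C7, and its aryl ring carries two methoxy groups. C6 bears a six-membered nitrogen ring with a ring carbonyl and a hydroxyl group. In the furan, C9 and C5 are the carbons bonded to the ring oxygen, with C2 and C8 between them.

B: Which bonds change?

A: C6-C9 and C7-C5 form. C7-C6, C9-C2 and C8-C5 drop to single bonds, and C2-C8 turns into a double bond. In the product the furan oxygen bridges C9 and C5.

A: In kind, the step is a Diels-Alder reaction.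

B: What would one expect from the structures?

A: The forecaster was given the structures, the bonds that change, the method and the questions, but no number. The forecaster reasoned that furan would be a poor diene because the addition would sacrifice the stabilisation of its ring. The one substituent on each alkene carbon and the lost conjugation should add to the cost. The ketone should activate the alkene against all this. The forecaster concluded with one figure for the barrier.

B: And the two forming bonds?

A: The forecaster reasoned that the ketone would polarise the double bond and make C6 the electrophilic end. C7 should carry developing negative charge into the carbonyl as an enolate. The forecaster thought the ring on C6 would be the weaker acceptor. Electron flow from C9 into C6 should give a short C6-C9 and a clearly longer C7-C5 in the transition state.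

B: So, the saddle point. How long are they?

A: The computed structure has lengths of 2.11 Å for C6-C9 and 2.11 Å for C7-C5 at the saddle point. The guess of 2.05 Å for C6-C9 ended up 0.06 Å too short. On the other forming bond, the forecast of 2.50 Å for C7-C5 lay 0.39 Å too long. Charges and Wiberg bond orders stem from GFN2-xTB.

B: Then what are the bond orders there?

A: The saddle point shows a C6-C9 bond order of 0.37 at the saddle and a C7-C5 bond order of 0.36. In the alkene the calculation shows a C7-C6 bond order of 1.39. Within the furan ring the transition state carries a C9-C2 bond order of 1.29, a C2-C8 bond order of 1.57 and a C8-C5 bond order of 1.29.

B: How high is the climb, and where does the step come to rest?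

A: Both geometries and energies rest on OrbMol v2, which is a neural network potential. The potential was built to copy ωB97M-V/def2-TZVPD. A small network taught on related steps at the potential's target DFT level corrected both geometries and energies. Barriers are counted from the complex of the two partners, as gas-phase electronic energy. The step has a barrier of 24.1 kcal/mol. The blind guess of 25.0 kcal/mol for the barrier came out 0.9 kcal/mol too high. The balance of the step is a -5.9 kcal/mol reaction energy from one end of the path to the other. Only one starting arrangement and conformer of the partners was followed. The carbonyl group on the alkene lies away from the diene (exo), and the other approach is not told here.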